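Across the step `C(OC[CH:7]=[CH2:1])/[CH:6]=[CH:4]/[CH:2]=[CH2:9]>>C1OC[C@H:7]2[C@H:6]1[CH:4]=[CH:2][CH2:9][CH2:1]2`, a chain of methylene, oxygen and methylene links C6 to C7, and each of these two carbons bears one hydrogen.

As drawn, from left to right, this step is an intramolecular Diels-Alder reaction.

What is the reactant? It is an open-chain ether. One methylene on its oxygen leads to the vinyl group of C7 and C1, and the other leads to the diene running C6, C4, C2, C9. C1 and C9 are the methylene ends of these two units.

What is the product? It is a bicyclic ether: a five-membered ring holding the oxygen is fused to a six-membered all-carbon ring with one double bond.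

Which bonds are new? C9-C1 and C6-C7 form, and the two rings share C6-C7.

Which are gone? No bond breaks. C9-C2, C4-C6 and C1-C7 each drop to a single bond, and C2-C4 rises to a double bond.

By reaction energy is meant the difference between the reactant and the product, each at its lowest located minimum; the geometries come from B3LYP-D3(BJ)/def2-SVP and stay the same at both levels; all energies are electronic energies in the gas phase.

This step's reaction energy is -33.2 kcal/mol at B3LYP-D3(BJ)/def2-SVP and -28.1 kcal/mol at B3LYP-D3(BJ)/def2-TZVP; the shift is +5.1 kcal/mol.

Within the class, over 360 counted steps, the median shift is +6.1 kcal/mol, with eight of ten between +5.0 kcal/mol and +7.9 kcal/mol; this step, one of those counted, lies inside that span.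

For a further step in this class, add 6.1 kcal/mol to the value at B3LYP-D3(BJ)/def2-SVP, and the result estimates its reaction energy at B3LYP-D3(BJ)/def2-TZVP, with a margin of 1.8 kcal/mol (how far the span above reaches from its median); what the margin covers is the shift's spread among the counted steps, not the error of either level.

This step by the rule: -33.2 kcal/mol plus 6.1 kcal/mol comes to -27.1 kcal/mol; the calculation at B3LYP-D3(BJ)/def2-TZVP has -28.1 kcal/mol, 1.0 kcal/mol away, inside the margin.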